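Which bonds have to be made and which broken can be read, atom by atom, off the labelled drawing: `[N-:4]=[N+:2]=[O:3].CCOC(=O)C[C:5]#[CH:1]>>CCOC(=O)C[c:5]1[o:3][n:2][n:4][cH:1]1`. As drawn, from left to right, this step is a 1,3-dipolar cycloaddition of nitrous oxide to an alkyne. Nitrous oxide, `[N-:4]=[N+:2]=[O:3]`, is a chain of three atoms, N4, N2 and O3, joined by two double bonds, with the formal negative charge on N4 and the formal positive charge on N2. The alkyne, `CCOC(=O)C[C:5]#[CH:1]`, is an ethyl ester whose triple bond runs between C1 and C5. C1 is the alkyne end and carries a hydrogen. C5 carries a methylene group, and that methylene is joined to the carbonyl carbon of the ester. Two bonds form: O3-C5 and N4-C1. O3-N2 drops to a single bond. C5-C1 is a triple bond in the alkyne and a double bond in the product, `CCOC(=O)C[c:5]1[o:3][n:2][n:4][cH:1]1`, a five-membered ring of O3, N2, N4, C1 and C5 with no formal charge on any atom. In that ring the hydrogen stands on C1 and the side chain with the ester on C5. Each barrier stands above the separated molecules; every barrier here is an electronic energy at B3LYP-D3(BJ)/def2-SVP; the geometries are those optimised in the gas phase, and a solvent model enters by single-point energies on them. For this step a barrier of 22.0 kcal/mol in the gas phase stands beside one of 23.4 kcal/mol in a conductor-like polarizable continuum model of toluene, a shift of +1.4 kcal/mol with the change of medium. With 99 steps of this class counted, the shifts centre on a median of +1.0 kcal/mol, with eight of ten inside +0.8 kcal/mol to +1.3 kcal/mol; this step belongs to those counted and lies above that span. Should a further step of the class come up, the barrier in the gas phase plus 1.0 kcal/mol serves as the estimate of the one in the conductor-like model of toluene; the margin that goes with the estimate is 0.3 kcal/mol (so far does the span reach from its median); that margin is on the change of medium alone. This step's barrier by the rule is 22.0 kcal/mol plus 1.0 kcal/mol, which is 23.0 kcal/mol, and the calculation in the conductor-like model of toluene has 23.4 kcal/mol, and that leaves 0.4 kcal/mol, outside the margin; had nothing been added, 1.4 kcal/mol would lie between the two.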